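The question is how high the barrier of the step `C[B:5](C)[CH2:3]/[CH:4]=[CH:8]\c1ccccc1F>>C[B:5](C)[C@@H:8](c1ccccc1F)[CH:4]=[CH2:3]` stands, how long the two boron-carbon bonds are at the transition state, and where on the path that transition state lies.

The forecaster saw only the structures, the bonds that change, the level, the medium and what was asked, and it saw no number of the calculation. In the reactant B5 carries two methyl groups and sits on the methylene carbon C3. C3 is joined to C4, and C4 is double-bonded to C8, which bears a benzene ring with a fluorine next to the point of attachment. In the product B5 sits on C8, which keeps the ring, and C3 is the end of a terminal vinyl group. B5-C8 forms, B5-C3 breaks, C3-C4 rises to a double bond and C4-C8 drops to a single bond. As drawn, from left to right, this step is a 1,3-borotropic shift of an allylboron compound.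

The forecaster pictured boron bridging C3 and C8 in a compact cyclic arrangement. It reasoned that the empty p orbital on boron would keep boron bonded to the allyl unit throughout, which should help the step along. The forecaster expected the conjugation of the alkene with the fluorinated ring to be lost in the product. It expected the product to lie above the reactant on balance. The forecaster reasoned that an uphill step should push the transition state toward the product side. It expected B5-C3 to be stretched further than B5-C8 would be short of its final length. The forecaster thought the ortho fluorine and the two methyl groups on boron should raise the barrier slightly. The forecaster concluded that the transition state would be late, with a barrier and two boron-carbon lengths to match.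

Now the calculation, and the breaking bond. The optimised structures start from B5-C3 at 1.59 Å at the reactant end of the path and arrive at B5-C3 at 1.86 Å at the transition state. The forecast of 2.25 Å for B5-C3 came out 0.39 Å too long.

The forming bond ends at B5-C8 at 1.60 Å at the product end of the path, and the saddle point has B5-C8 at 1.85 Å at the transition state. The forecast of 2.05 Å for B5-C8 came out 0.20 Å too long. B5-C8 at the transition state, 1.85 Å, and B5-C3, 1.86 Å, are about the same.

The next matter is the position of the transition state on the path. By bond order is meant the Wiberg bond order in the IAO basis, by charge the IAO charge, at B3LYP-D3(BJ)/def2-SVP. Along the path the bonds change in one stage. The saddle point carries a bond order of 0.56 for B5-C8 at the transition state and a bond order of 0.55 for B5-C3. The allyl carbons there show a bond order of 1.30 for C3-C4 and a bond order of 1.22 for C4-C8. B5-C8 has made 59% of its change in bond order, and B5-C3 has made 45% of its change in bond order. On average the two forming and breaking bonds stand at 52% of their change in bond order, with a synchronicity of 0.86 at the transition state. The blind forecast that the transition state would be late does not hold: this is a central transition state.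

The charges go with the same picture of atoms in motion. For boron the calculation has a charge of 0.35 e on B5 at the reactant end of the path and a charge of 0.20 e on B5 at the transition state. For C3 it has a charge of -0.39 e on C3 at the reactant end of the path and a charge of -0.30 e on C3 at the transition state. At C8, the other end of the allyl unit, the pair is a charge of -0.16 e on C8 at the reactant end of the path and a charge of -0.18 e on C8 at the transition state.

What remains is the energy. Unless something else is named, an energy here is an electronic energy at ωB97M-V/def2-TZVP on geometries from B3LYP-D3(BJ)/def2-SVP in the gas phase, and a barrier is counted from the minimum at the reactant end of the path. Across the whole step comes a reaction energy in electronic energy between the minima at the two ends of the path at ωB97M-V/def2-TZVP//B3LYP-D3(BJ)/def2-SVP in the gas phase that comes to 1.9 kcal/mol. For the climb to the saddle point the calculation gives a barrier in electronic energy above the minimum at the reactant end of the path at ωB97M-V/def2-TZVP//B3LYP-D3(BJ)/def2-SVP in the gas phase that comes to 13.1 kcal/mol. The blind forecast of 18.0 kcal/mol for the barrier in electronic energy above the minimum at the reactant end of the path at ωB97M-V/def2-TZVP//B3LYP-D3(BJ)/def2-SVP in the gas phase came out 4.9 kcal/mol too high.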